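Two bonds have to break in `C[C:2]1=[C:6](C2CCC2)[C@H:5]2CC[C@@H:9]1[C:4]2=[O:7]>>C[C:2]1=[CH:9]CC[CH:5]=[C:6]1C1CCC1.[C-:4]#[O+:7]`: C5-C4 and C9-C4. No new bond joins atoms that were apart. Atom C4, the carbonyl carbon, is the bridge between C5 and C9, and with both links cut it leaves with O7 as carbon monoxide.

What becomes of the ring that stays behind? C5-C6 rises to a double bond, C2-C9 rises to a double bond, and C6-C2 drops to a single bond, while in the departing carbon monoxide C4-O7 rises to a triple bond. The methyl group stays on C2 and the cyclobutyl group stays on C6, now in a ring of six atoms with two double bonds, the diene `CC1=CCCC=C1C1CCC1`. The step drawn here, read from left to right, is a cheletropic loss of carbon monoxide from a cyclic ketone to a diene.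

Where do the structures behind the energies come from? The saddle point and the minima on both sides were optimised at B3LYP-D3(BJ)/def2-SVP, the geometry's own level, and every other level here is a single point on those geometries. The setting, unless another is named: electronic energy, B3LYP-D3(BJ)/def2-SVP, the gas phase, with a barrier measured from the reactant at its lowest located minimum.

What does a change of level do to the barrier of this step? The first level to take is B3LYP-D3(BJ)/6-31G(d), which keeps the functional of the geometry's own level and takes another basis set. From B3LYP-D3(BJ)/def2-SVP to B3LYP-D3(BJ)/6-31G(d)//B3LYP-D3(BJ)/def2-SVP the barrier, counted from the reactant at its lowest located minimum, falls by 1.3 kcal/mol; both barriers are in electronic energy in the gas phase. Next stands M06-2X/6-31G(d), which keeps that basis set and takes another functional. From B3LYP-D3(BJ)/def2-SVP to M06-2X/6-31G(d)//B3LYP-D3(BJ)/def2-SVP the barrier, counted from the reactant at its lowest located minimum, rises by 1.7 kcal/mol; both barriers are in electronic energy in the gas phase. The third is ωB97M-V/def2-TZVP, with a functional and a basis set of its own. From B3LYP-D3(BJ)/def2-SVP to ωB97M-V/def2-TZVP//B3LYP-D3(BJ)/def2-SVP the barrier, counted from the reactant at its lowest located minimum, rises by 3.7 kcal/mol; both barriers are in electronic energy in the gas phase.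

How high, then, is the barrier that the departing carbon monoxide has to pass? The calculation puts the climb from `CC1=C(C2CCC2)[C@H]2CC[C@@H]1C2=O` to the saddle point at a 36.7 kcal/mol barrier in electronic energy above the reactant at its lowest located minimum at B3LYP-D3(BJ)/def2-SVP in the gas phase. The single point on the same saddle point with the next basis set yields a 35.4 kcal/mol barrier in electronic energy above the reactant at its lowest located minimum at B3LYP-D3(BJ)/6-31G(d)//B3LYP-D3(BJ)/def2-SVP in the gas phase. Next comes a 38.4 kcal/mol barrier in electronic energy above the reactant at its lowest located minimum at M06-2X/6-31G(d)//B3LYP-D3(BJ)/def2-SVP in the gas phase. The series closes with a 40.4 kcal/mol barrier in electronic energy above the reactant at its lowest located minimum at ωB97M-V/def2-TZVP//B3LYP-D3(BJ)/def2-SVP in the gas phase.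

What lies between the two ends of the step, `CC1=C(C2CCC2)[C@H]2CC[C@@H]1C2=O` on one side and `CC1=CCCC=C1C1CCC1` with `[C-]#[O+]` on the other? The computed step has a reaction energy of 13.2 kcal/mol in electronic energy between the separate, relaxed molecules of the two sides at B3LYP-D3(BJ)/def2-SVP in the gas phase. The second entry in the same order of levels is a reaction energy of 13.5 kcal/mol in electronic energy between the separate, relaxed molecules of the two sides at B3LYP-D3(BJ)/6-31G(d)//B3LYP-D3(BJ)/def2-SVP in the gas phase. The third is a reaction energy of 11.8 kcal/mol in electronic energy between the separate, relaxed molecules of the two sides at M06-2X/6-31G(d)//B3LYP-D3(BJ)/def2-SVP in the gas phase. The series of reaction energies closes with a reaction energy of 9.8 kcal/mol in electronic energy between the separate, relaxed molecules of the two sides at ωB97M-V/def2-TZVP//B3LYP-D3(BJ)/def2-SVP in the gas phase.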